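Student: `[H]/N=[C:1](/[O:6][CH:5](C)C)[NH:9]O>>C[CH:5](C)[NH:9]O.N=[C:1]=[O:6]` In this drawing, which has come furthest at the transition state: the bond from the isopropyl carbon to the ester oxygen, the bond from the central carbon to the hydroxylamine nitrogen, or the new bond from the isopropyl carbon to that nitrogen?

Tutor: The reactant is a central carbon with an imine nitrogen, an isopropoxy group and a hydroxyamino group on it. C5-N9 forms, while C5-O6 and N9-C1 break. The products are an isopropyl hydroxylamine and a fragment of three heavy atoms. In the calculation the product end of the path is one complex in which the product molecules lie side by side.

The Wiberg bond orders (IAO basis, at B3LYP-D3(BJ)/def2-SVP) of the bonds that change, each at the reactant end of the path, at the transition state and at the product end: C5-N9 0.01, 0.29, 0.98; C5-O6 0.89, 0.24, 0.00; N9-C1 1.06, 0.88, 0.02; C1-O6 1.06, 1.34, 1.93.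

The isopropyl carbon C5 is held by the oxygen O6 in the drawing, and C1 holds the nitrogen N9; at the transition state C5-O6, which breaks, has gone through 73% of its change in bond order, the most among the bonds that form or break, and N9-C1, which breaks, through 17%, the least. The synchronicity at the transition state is 0.58: it is counted only over the bonds that form or break (C5-N9, C5-O6 and N9-C1), not over those that only change their order, and 1 would mean that all of them have gone through the same share of their change in bond order.

Atom by atom, the IAO charge, at B3LYP-D3(BJ)/def2-SVP, in e at the reactant end of the path, the transition state, the product end: C5 0.11, 0.11, 0.03; O6 -0.36, -0.55, -0.33; C1 0.42, 0.42, 0.53; N9 -0.21, -0.19, -0.25.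

O6 is the oxygen that sits between the isopropyl group and the central carbon C1, and O6 is more negative at the transition state than at either end of the path: by 0.19 e than at the reactant end, by 0.22 e than at the product end. Taken together, the labelled atoms bear more charge, whatever its sign, at the transition state than at either end of the path. Reactant end of the path, transition state, product end: in that order, the sum of the Wiberg orders of the changing bonds that end at one atom: O6 (C5-O6 and C1-O6): 1.95, 1.58, 1.93, the transition state's the lowest of the three. Lowest at the transition state, by 0.10 or more against both ends, in 95, neither lowest nor highest by that much in 5, highest in 0: that is how the sum of the orders of an atom's changing bonds stands in every 100 labelled atoms, in the steps computed for this set as this one was, that have two or more such bonds and are more negative at the transition state than at either end of the path; O6 is among the 95 with the lowest sum at the transition state.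

With the reacting atoms in a ring of four atoms at the transition state, the calculation gives for the migration of the isopropyl group a barrier in electronic energy above the minimum at the reactant end of the path at ωB97M-V/def2-TZVP//B3LYP-D3(BJ)/def2-SVP in the gas phase that comes to 69.9 kcal/mol.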